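The bonds to be made and broken are read from `O=[C:9]=[CH:7][CH2:4][CH:6]=O>>O=[C:9]([CH:6]=O)[CH:7]=[CH2:4]`: C6-C9 forms and C4-C6 breaks. In this step, as in every member of its class, a carbon-carbon bond forms, a carbon-carbon bond breaks, a carbon-carbon single bond becomes a double bond and a carbon-carbon double bond becomes a single bond; the members are steps that start from one molecule, all from two public data sets and recomputed here. Of a structure only the changing bonds, and which of them have an atom in common, decide on membership; 10 non-hydrogen atoms is the largest member's size. The reactant is an open chain of four carbons with an oxygen at each end. One end is a ketene unit: C9 carries a double bond to its oxygen and a double bond to C7, and it bears no hydrogen. C7 bears one hydrogen and is joined by a single bond to C4, a methylene carbon with two hydrogens. The other end is an aldehyde group: C4 holds C6, which bears one hydrogen and a double bond to its oxygen. C7 lies between C4 and C9, the two carbons that hold the aldehyde group in reactant and product. At the saddle point, C4, C6, C7 and C9 make up a ring of four atoms. C4-C7 rises to a double bond, and C7-C9 drops to a single bond. What is new in the product is a ketone at C9, flanked on one side by the aldehyde group and on the other by a vinyl group in which C4 is the methylene end. The two barriers told here count from the minimum at the reactant end of the path; in this class one molecule passes through the saddle point; all at B3LYP-D3(BJ)/def2-SVP, geometries and harmonic frequencies too, as an ideal gas at 298.15 K and 1 atm. A Gibbs free energy of activation adds to the electronic barrier the changes in zero-point energy, thermal enthalpy and, times minus the temperature, entropy. This step has an electronic barrier of 66.8 kcal/mol; in free energy it stands at 66.3 kcal/mol: a correction of -0.5 kcal/mol. Among 812 steps of this class the correction runs from -3.8 kcal/mol to -0.1 kcal/mol in four cases of five, with -2.1 kcal/mol as its median; the step told here lies inside that range. With only the electronic barrier of a further step in hand: take off 2.1 kcal/mol, keep 2.0 kcal/mol as margin; at least four of five counted steps lay inside. For this step the median correction gives 64.7 kcal/mol, the computed barrier 66.3 kcal/mol: a gap of 1.6 kcal/mol, inside the margin.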